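`FC(F)[C:5](=[CH2:4])[N-:2][N+:8]#[C:1]c1ccccc1>>FC(F)[C:5]1=[N:2][N:8]=[C:1](c2ccccc2)[CH2:4]1`

`N#Cc1cccc([C:5](=[CH2:4])[N-:2][N+:8]#[C:1]c2ccccc2)c1>>N#Cc1cccc([C:5]2=[N:2][N:8]=[C:1](c3ccccc3)[CH2:4]2)c1`

Read from left to right, both reactions drawn here are of one class: each is a 1,5-electrocyclisation of an N-vinyl nitrile imine.

The one change between the two structures is the group on C5: the difluoromethyl member carries a difluoromethyl group there, and the 3-cyanophenyl member carries a benzene ring with a cyano group meta to the ring carbon bound to C5. Everything else in the two reactants is identical. Each is an open-chain nitrile imine. C1 bears a phenyl group and is triple-bonded to N8, which carries the formal positive charge; N8 is joined to N2, which carries the formal negative charge; N2 is joined to C5, and C5 is double-bonded to the methylene end C4.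

In both reactions one bond forms, C1-C4, and no bond breaks. As drawn, C5-C4 drops to a single bond, N2-C5 rises to a double bond, and C1-N8 goes from a triple bond to a double bond. The varied group is attached to C5, which keeps its three neighbours. Two of the bonds at C5 change in the drawing, and C5 stands directly next to C4, one end of the new bond.

The products are neutral five-membered rings with two adjacent nitrogen atoms. In each product the phenyl group stands on C1 and the member's own group on C5, and C4 is the ring methylene carbon between them.

The numbers compared are barriers at B3LYP-D3(BJ)/def2-SVP in the gas phase; the geometries come from B3LYP-D3(BJ)/def2-SVP for both kinds of energy, the harmonic frequencies from the same level; gaps of 1.0 kcal/mol or less are left uncalled; both members' barriers are counted from the reactant at its lowest located minimum; the zero-point-corrected energy is the electronic energy plus the zero-point energy of the harmonic vibrations. The barriers in electronic energy are 18.2 kcal/mol for the difluoromethyl member and 16.5 kcal/mol for the 3-cyanophenyl member: the two lie 1.7 kcal/mol apart, and the 3-cyanophenyl member has the lower barrier. In the zero-point-corrected energy one finds a barrier of 17.6 kcal/mol for the difluoromethyl member and of 15.9 kcal/mol for the 3-cyanophenyl member, a gap of 1.7 kcal/mol with the 3-cyanophenyl member as the lower. With the change of the kind of energy the difluoromethyl member's barrier moves by -0.6 kcal/mol and the 3-cyanophenyl member's by -0.6 kcal/mol; the gap, the 3-cyanophenyl member's barrier less the difluoromethyl member's, stays at -1.7 kcal/mol: unchanged to the tenth. Across 86 counted pairs of 59 reactions in this class, the same change of the kind of energy moves a barrier by 0.6 kcal/mol in the median and a pair's gap by 0.1 kcal/mol, sizes without sign; eight of ten gaps move by 0.1 kcal/mol or less; counted over the 41 pairs whose gap is called in electronic energy: the same order in the zero-point-corrected energy in 36, the other order in none, too close to call in 5; this pair is among those counted. Where a further pair of the class comes in, what the gap is in electronic energy serves as the estimate in the zero-point-corrected energy, and eight of ten stay within 0.1 kcal/mol of that; a single barrier is another matter: its median move, 0.6 kcal/mol, is at least twice the gap's, 0.1 kcal/mol; how true the harmonic treatment is lies outside these numbers. For this pair the gap's move is 0.0 kcal/mol: within the 0.1 kcal/mol that covers eight cases of ten; and the order stands: the lower barrier is the 3-cyanophenyl member's in electronic energy and in the zero-point-corrected energy.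

How often such an estimate holds was counted on some computed cases of the class; for further cases it may hold less often.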